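What sits on the reacting atoms of `C/[CH:3]=[CH:4]/[CH:1]=[CH:9]/Cl.Fc1cccc(C[CH:2]=[O:8])c1>>C[C@@H:3]1[CH:4]=[CH:1][C@H:9](Cl)[C@H:2](Cc2cccc(F)c2)[O:8]1`? C9 carries a chlorine and C3 a methyl group, while C4 and C1 between them carry only hydrogen. C2 is the aldehyde carbon, with O8 as its oxygen, and a methylene group links C2 to a benzene ring bearing a fluorine. Which bonds must change? C9-C2 and C3-O8 form, and the product has a ring of six atoms. C2-O8 drops to a single bond. C9-C1 and C4-C3 each drop to a single bond, and C1-C4 rises to a double bond. The path at issue is the endo one.

The step drawn here, read from left to right, is a hetero-Diels-Alder reaction of a diene with a heterodienophile.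

How hard should that closure be, judged from the drawing alone? The forecaster reasoned that the aldehyde had no activation at C2. It reasoned that the methyl group and the chlorine would polarise neither partner strongly toward the other. The forecaster expected no help from either partner for an uncatalysed concerted closure. And the energy balance? The forecaster thought that two new single bonds should repay the two pi bonds lost. It reasoned that the strong carbon-oxygen pi bond and the lost conjugation of the diene would count against that gain. The forecaster expected a negative reaction energy, and it expected those costs to trim the release.

Before any energy can be weighed, its terms need fixing: here the level is ωB97M-V/def2-TZVP//B3LYP-D3(BJ)/def2-SVP in the gas phase, energies are told in electronic energy and a barrier is measured from the separated molecules, save where something else is named. How high, then, is the saddle point? The calculation arrives at a 19.5 kcal/mol barrier in electronic energy above the separated molecules at ωB97M-V/def2-TZVP//B3LYP-D3(BJ)/def2-SVP in the gas phase. Concerning that height, the blind forecast of 27.0 kcal/mol for the barrier in electronic energy above the separated molecules at ωB97M-V/def2-TZVP//B3LYP-D3(BJ)/def2-SVP in the gas phase proved 7.5 kcal/mol too high.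

From where else can the count begin? Another start yields a 25.0 kcal/mol barrier in electronic energy above the complex of the two partners at ωB97M-V/def2-TZVP//B3LYP-D3(BJ)/def2-SVP in the gas phase. How far apart do the two starting points lie on the level of the geometry? Counted from the complex of the two partners the barrier in electronic energy at B3LYP-D3(BJ)/def2-SVP in the gas phase is 9.0 kcal/mol higher than counted from the separated molecules. The depth of the complex is no sharp number here: in a double-zeta basis close partners borrow each other's basis functions, and that lowers both the complex and the transition state by a few kcal/mol against the separated molecules.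

Does the height depend on the method applied to the structures? One set of structures, the saddle point and the minima on both sides as optimised at B3LYP-D3(BJ)/def2-SVP, gives a barrier in electronic energy above the separated molecules in the gas phase of 12.1 kcal/mol at B3LYP-D3(BJ)/def2-SVP, 10.8 kcal/mol at PBE0-D3(BJ)/def2-SVP, 19.0 kcal/mol at ωB97X-D/6-311+G(d,p), 16.0 kcal/mol at ωB97X-D/def2-SVP and 19.5 kcal/mol at ωB97M-V/def2-TZVP. How large is each shift against the level of the geometry? Going from B3LYP-D3(BJ)/def2-SVP to PBE0-D3(BJ)/def2-SVP//B3LYP-D3(BJ)/def2-SVP, in electronic energy in the gas phase, lowers the barrier, counted from the separated molecules, by 1.3 kcal/mol. Next, going from B3LYP-D3(BJ)/def2-SVP to ωB97X-D/def2-SVP//B3LYP-D3(BJ)/def2-SVP, in electronic energy in the gas phase, raises the barrier, counted from the separated molecules, by 3.9 kcal/mol. Then, going from B3LYP-D3(BJ)/def2-SVP to ωB97X-D/6-311+G(d,p)//B3LYP-D3(BJ)/def2-SVP, in electronic energy in the gas phase, raises the barrier, counted from the separated molecules, by 6.9 kcal/mol.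

Where does the step lead? The step has a reaction energy that comes to -18.2 kcal/mol in electronic energy between the minima at the two ends of the path at ωB97M-V/def2-TZVP//B3LYP-D3(BJ)/def2-SVP in the gas phase. It also has a reaction energy that comes to -15.0 kcal/mol in electronic energy between the minima at the two ends of the path at B3LYP-D3(BJ)/def2-SVP in the gas phase. The molecules show a reaction energy that comes to -30.5 kcal/mol in electronic energy between the separate, relaxed molecules of the two sides at ωB97M-V/def2-TZVP//B3LYP-D3(BJ)/def2-SVP in the gas phase. The blind forecast of -13.0 kcal/mol for the reaction energy in electronic energy between the separate, relaxed molecules of the two sides at ωB97M-V/def2-TZVP//B3LYP-D3(BJ)/def2-SVP in the gas phase proved 17.5 kcal/mol too high.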